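Drawn as `O=C[C@]1(c2ccccc2)C[C@@H:6]2[C:7](=O)[O:3][C@H:2]1[CH:8]=[CH:9]2>>O=[C:7]=[O:3].O=C[C@]1(c2ccccc2)C[CH:6]=[CH:9][CH:8]=[CH:2]1`, the reactant carries a formyl group and a phenyl group on one quaternary ring carbon, and this carbon is bonded directly to C2. A methylene group links the same quaternary carbon to C6. C2 and C6 each bear one hydrogen and are linked through two further chains of atoms. One chain is the cyclic ester unit: C2 is bonded to the ring oxygen O3, O3 to the carbonyl carbon C7, and C7 to C6. The other chain is the alkene unit: C2 is bonded to C8, C6 is bonded to C9, and C8 and C9 share a double bond and bear one hydrogen each. In the reaction, the C6-C7 bond breaks and the C2-O3 bond breaks, and the ester unit departs as carbon dioxide, in which O3-C7 rises to a double bond. In the carbon ring that remains, C6-C9 rises to a double bond, C8-C2 rises to a double bond and C9-C8 drops to a single bond. The new conjugated diene runs from C6 to C2, and each of these two atoms now bears one hydrogen and a ring double bond. This reaction's class has a card (a summary in numbers, counted over reactions of one class), which rests on 30 reactions of our own computing; each is, as drawn, a retro-Diels-Alder loss of carbon dioxide from the bicyclic adduct of a 2-pyrone and an alkene; without exception they start from the adduct of 2-pyrone or methyl 2-pyrone-5-carboxylate and a 1,1-disubstituted alkene. The setting: electronic energy, ωB97M-V/def2-TZVP//B3LYP-D3(BJ)/def2-SVP, the gas phase; a barrier is measured from the minimum at the reactant end of the path. Eight of ten barriers of the card lie between 35.9 kcal/mol and 39.7 kcal/mol; the median is 38.0 kcal/mol. Tried on its own members, each left out in turn, the median of the others misses the calculated barrier by 1.2 kcal/mol on the mean; 80% of these estimates lie within two kcal/mol. The card's estimate for this reaction, made without it, comes to 37.9 kcal/mol. Computed for this reaction itself, the barrier is 39.1 kcal/mol. The range of eight in ten of the card's barriers has this one inside it. By 1.2 kcal/mol the estimate is too low: a miss about as large as the card's mean error, 1.2 kcal/mol. At the saddle point, eight of ten of the card's reactions show C6-C7 at 1.77 Å to 1.84 Å; estimate 1.82 Å, calculation 1.77 Å; eight of ten of the card's reactions show C2-O3 at 2.11 Å to 2.23 Å; estimate 2.16 Å, calculation 2.20 Å.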